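Which bonds are made and lost across the step `C[N+:9](=[CH2:6])[N-:7]C(=O)C(F)(F)F.CO[C:1](C)=[CH2:5]>>CO[C@:1]1(C)[CH2:6][N:9](C)[N:7](C(=O)C(F)(F)F)[CH2:5]1`, and what stands at the reacting atoms?

C6 is a methylene end, joined by a double bond to N9. N9 carries a methyl group and the formal positive charge, and it is bonded to N7, which carries the formal negative charge and a carbonyl group capped by a trifluoromethyl group. In the other molecule, C1 carries a methoxy group and a methyl group, and its double bond runs to C5, a second methylene end.

The step drawn here, read from left to right, is a 1,3-dipolar cycloaddition of an azomethine imine to an alkene.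

The left side holds two molecules: the azomethine imine `C[N+:9](=[CH2:6])[N-:7]C(=O)C(F)(F)F`, with its open chain of C6, N9 and N7, and the alkene `CO[C:1](C)=[CH2:5]`. The right side holds one molecule, `CO[C@:1]1(C)[CH2:6][N:9](C)[N:7](C(=O)C(F)(F)F)[CH2:5]1`, with a ring of five atoms that runs C1, C6, N9, N7, C5 and back to C1.

Two bonds form: C6-C1 joins the methylene end of the azomethine imine to the methoxy-bearing carbon of the alkene, and N7-C5 joins the negatively charged nitrogen to the methylene end of the alkene. C6-N9 drops to a single bond, and C1-C5 drops to a single bond. No atom leaves, and no pair of bonded atoms comes apart: what is gone is the second bond of each of the two double bonds. The product carries no formal charge. In it, N7 is an amide nitrogen bonded directly to N9, and C1 is a stereocentre, drawn with one configuration.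

The comparison is of electronic energies in the gas phase; by reaction energy is meant the difference between the separate, relaxed molecules of the two sides; only the level of the energy changes: the geometries are those of B3LYP-D3(BJ)/def2-SVP. From B3LYP/def2-SVP to B3LYP-D3(BJ)/def2-SVP this step's reaction energy goes from -28.3 kcal/mol to -38.2 kcal/mol: the reaction energy shifts by -9.9 kcal/mol. Within the class, over 238 counted steps, the median shift is -8.8 kcal/mol, with eight of ten between -10.7 kcal/mol and -7.3 kcal/mol; this step, one of those counted, lies inside that span. Given a further step of the class, the estimate of the reaction energy at B3LYP-D3(BJ)/def2-SVP is the value at B3LYP/def2-SVP less 8.8 kcal/mol, give or take 1.9 kcal/mol, as far as that span reaches from the median; the margin is on the shift between the two levels alone, not on how accurate either level is. On this step: -28.3 kcal/mol less 8.8 kcal/mol gives -37.1 kcal/mol, where B3LYP-D3(BJ)/def2-SVP gives -38.2 kcal/mol, a gap of 1.1 kcal/mol, inside the margin.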